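`C[C@@:6]1(C(F)(F)F)[CH2:7][C:5](=O)[O:4]1`

I read the atoms one by one. C6 carries a methyl group and a trifluoromethyl group. C7 is a plain methylene. C5 carries a carbonyl oxygen. O4 links C5 to C6, and C7 sits between C5 and C6. The reactant `C[C@@:6]1(C(F)(F)F)[CH2:7][C:5](=O)[O:4]1` is a four-membered ring with an ester group inside it.

Now the products. `C[C:6](=[O:4])C(F)(F)F` keeps C6 and O4. `[CH2:7]=[C:5]=O` keeps C5 and C7. I commit to that split. Two bonds break: C7-C6 and O4-C5. C7-C5 rises to a double bond, and C6-O4 rises to a double bond. Nothing forms between atoms that were apart. That settles the bookkeeping.

What would someone expect from the drawing alone? I turn to a forecaster who had no number in hand. The forecaster pictured a retro two-plus-two cycloreversion. It reasoned that a small ring would split this way in one stage with no intermediate. The forecaster argued that C7-C6 breaking first would leave positive character on C6 beside the trifluoromethyl group, and that this would be unattractive. The forecaster reasoned that stretching O4-C5 first would place negative character on O4 and spread positive character over C5 and its exocyclic oxygen. It expected O4-C5 to run ahead of C7-C6. The forecaster expected a late transition state that would look like the separated fragments. The forecaster reasoned that opening the ring would not pay for breaking a carbon-oxygen bond and a carbon-carbon bond together. It guessed a figure for the barrier from that.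

Now I leave the drawing and go along the path. Energies are given in electronic energy at B3LYP-D3(BJ)/def2-SVP in the gas phase, unless something else is named, and a barrier is counted from the minimum at the reactant end of the path. The bond orders are of Wiberg's kind, in the IAO basis.

I stop on the climb and look at the two ring bonds. At this stop I watch two lengths, two bond orders and the energy. 23% into the stretch of the path in which the bonds change, the electronic energy at B3LYP-D3(BJ)/def2-SVP in the gas phase stands at 31.3 kcal/mol above the minimum at the reactant end of the path; C7-C6 is 1.78 Å long (bond order 0.84), O4-C5 is 1.58 Å long (0.78).

Next I want the top of the profile. Where does it lie? The transition state comes at 59% of the stretch of the path in which the bonds change. How high is that saddle point? The climb ends at a 55.9 kcal/mol barrier in electronic energy above the minimum at the reactant end of the path at B3LYP-D3(BJ)/def2-SVP in the gas phase. For the same saddle point I also have a 59.0 kcal/mol barrier in electronic energy above the minimum at the reactant end of the path at ωB97M-V/def2-TZVP//B3LYP-D3(BJ)/def2-SVP in the gas phase. As for the height, the blind forecast of 55.0 kcal/mol for the barrier in electronic energy above the minimum at the reactant end of the path at B3LYP-D3(BJ)/def2-SVP in the gas phase came out 0.9 kcal/mol too low, which counts as a hit. Position along the path is what I check now: the blind forecast that the transition state would be late holds: judged by how far the bond changes have come, the transition state is late.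

Now the sequence. Do the two ring bonds change one after the other? C7-C6 reaches half of its change at 53% of the stretch of the path in which the bonds change, and O4-C5 reaches half of its change at 46% of that stretch. The blind forecast that O4-C5 would change before C7-C6 along the path has the numbers leaning for it: they put O4-C5 ahead, though not by enough on every measure for a firm call.

Past the saddle point I look once more at the same bonds, on the way down to the products. 73% into the stretch of the path in which the bonds change, the electronic energy at B3LYP-D3(BJ)/def2-SVP in the gas phase stands at 52.3 kcal/mol above the minimum at the reactant end of the path; C7-C6 is 2.26 Å long (bond order 0.20), O4-C5 is 2.08 Å long (0.16).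

How many stages does the path have? The blind forecast that the path would run in one stage holds: the path runs in one stage.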